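On seeing `C=C(C=O)C=C(C)C` next to `C=C=CC(C)(C)C=O`, the forecaster thought of a formyl group handed from one end of a three-carbon unit to the other. The forecaster reasoned that the carbonyl of the migrating carbon could lean on the three-carbon fragment, and it reasoned that this should make the shift easier than that of a plain alkyl group. It expected the tight framework to be awkward all the same, so the barrier was expected to stand above that of ordinary pericyclic rearrangements. The forecaster argued that the reactant would give up the conjugation between its aldehyde and its diene, and it thought that the allene and the quaternary carbon would make the product the poorer side. From that the forecaster inferred that the saddle point should look like the product. It pictured the formyl carbon hanging between the two termini on two long partial bonds, and it expected the new bond to be the shorter of the two.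

Now the structures as drawn, with labels: `C=[C:1]([CH:2]=O)[CH:7]=[C:5](C)C>>C=[C:1]=[CH:7][C:5](C)(C)[CH:2]=O`. In the reactant the formyl carbon C2 sits on C1, which also carries a methylene group and is joined to C7. C7 is doubly bonded to C5, the carbon with the two methyl groups. In the product C2 sits on C5. C5-C2 forms and C1-C2 breaks. C1-C7 rises to a double bond and C5-C7 drops to a single bond. C1 keeps its methylene double bond, so the product holds an allene. At the saddle point the reacting atoms C1, C2, C5 and C7 make a ring of four.

How long are the two partial bonds to the formyl carbon? The calculation gives lengths of 2.00 Å for C5-C2 and 1.96 Å for C1-C2 at the transition state. A word on terms comes next: by bond order is meant the Wiberg bond order in the IAO basis, by charge the IAO charge, at B3LYP-D3(BJ)/def2-SVP on the data set's geometries. For the same two bonds the calculation gives a bond order of 0.46 for C5-C2 at the transition state and a bond order of 0.45 for C1-C2. The carbon backbone of the ring shows a bond order of 1.33 for C1-C7 and a bond order of 1.23 for C5-C7. On how far the two bonds to C2 have changed: C5-C2 stands at 48% of its change in bond order, and C1-C2 stands at 56% of its change in bond order. The calculation also gives a synchronicity of 0.92 at the transition state. The migrating carbon carries 0.22 e on C2 at the transition state, and its two neighbours in the ring carry -0.07 e on C1 and -0.02 e on C5.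

With the geometry in hand the question is how high the saddle point stands. For the energies, the level is B3LYP-D3/TZVP in the gas phase and the energies are given in electronic energy, unless something else is named; a barrier is counted from the reactant as the data set optimised it on its own. The energies are the RGD1 data set's own, at B3LYP-D3/TZVP; the set assigned the saddle point to this reaction with a trained classifier and reports no path followed from it at a DFT level; bond orders and charges are ours, at B3LYP-D3(BJ)/def2-SVP on the data set's geometries. The calculation gives a 77.7 kcal/mol barrier in electronic energy at B3LYP-D3/TZVP in the gas phase (above the reactant as the data set optimised it on its own). Between the two sides it gives a reaction energy in electronic energy at B3LYP-D3/TZVP in the gas phase (between the molecules of the two sides, each as the data set optimised it on its own) that comes to 17.2 kcal/mol. For the way back it gives a reverse barrier of 60.4 kcal/mol in electronic energy at B3LYP-D3/TZVP in the gas phase (above the product as the data set optimised it on its own).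

Now the forecast, item by item. On the height of the barrier: the blind forecast of 42.0 kcal/mol for the barrier in electronic energy at B3LYP-D3/TZVP in the gas phase (above the reactant as the data set optimised it on its own) came out 35.7 kcal/mol too low. On the new bond to the formyl carbon: the blind forecast of 2.10 Å for C5-C2 at the transition state came out 0.10 Å too long, which counts as a hit. On the old bond to the formyl carbon: the forecast of 2.25 Å for C1-C2 came out 0.29 Å too long. On the look of the saddle point: the blind forecast that the transition state would be late does not hold: the transition state is central.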